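`C[C@@H:5]1[O:4][CH:6]=[C:8]1c1ccoc1`

O4-C5 breaks, and it is the one bond lost in this reaction. In the same step O4-C6 rises to a double bond, C8-C5 rises to a double bond, and C6-C8 drops to a single bond. The whole change, with its labelled atoms, is `C[C@@H:5]1[O:4][CH:6]=[C:8]1c1ccoc1>>C/[CH:5]=[C:8](\c1ccoc1)[CH:6]=[O:4]`.

The reactant, `C[C@@H:5]1[O:4][CH:6]=[C:8]1c1ccoc1`, holds a four-membered ring of one oxygen and three carbon atoms. Going round that ring from O4, one meets C5, then C8, then C6, and returns to O4. C5 is the saturated ring carbon: it carries a methyl group and one hydrogen, and it is a stereocentre as drawn. C6 carries one hydrogen and is bonded to the ring oxygen. C8 carries no hydrogen. Its substituent is a furan ring, joined through a carbon that is not bonded to the furan oxygen. None of the bonds of the furan ring stands among those that change.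

The product, `C/[CH:5]=[C:8](/[CH:6]=[O:4])c1ccoc1`, is an unsaturated aldehyde, and the four-membered ring is gone. O4 and C6 now make up the aldehyde group, and the hydrogen on C6 is the aldehyde hydrogen. C8 bears three carbon neighbours: the aldehyde carbon C6, the furan ring and C5. C5 still carries the methyl group and its hydrogen, and it is now a carbon of the double bond, with its stereocentre gone. As drawn, the methyl group on C5 and the aldehyde group on C8 stand on opposite sides of the double bond between those two atoms.

This reaction's class has a card, which rests on 54 reactions of our own computing; each is, as drawn, a four-electron ring opening of a 2H-oxete, and has a path that joins its two ends; all of them are computed here along the path that forms the new stereogenic double bond in the (E) form, start from a 2H-oxete with two groups, one of them a methyl group, and have 10 to 16 non-hydrogen atoms in all. A barrier counts from the minimum at the reactant end of the path; all energies are electronic, at ωB97M-V/def2-TZVP//B3LYP-D3(BJ)/def2-SVP in the gas phase. On the card the middle eight tenths of the barriers run from 18.9 kcal/mol to 26.8 kcal/mol, around a median of 24.9 kcal/mol. Tried on its own members, each left out in turn, the median of the others misses the calculated barrier by 2.8 kcal/mol on the mean; 56% of these estimates lie within two kcal/mol. This reaction's own estimate, made without it, is 24.9 kcal/mol. Computed for this reaction itself, the barrier is 26.2 kcal/mol. This barrier lies inside the span in which eight of ten of the card's barriers lie. The estimate missed by 1.3 kcal/mol, too low; that is smaller than the card's mean error of 2.8 kcal/mol. At the saddle point, for O4-C5 the card's middle eight tenths run from 1.96 Å to 2.07 Å, the card's estimate is 1.98 Å, the calculated length 1.98 Å. By how far its bonds have changed, this is a central transition state.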